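`C1CCC([C@@H:1]([CH:4]=[CH2:7])[S:9][C:6]#[N:2])C1>>C1CCC(/[CH:1]=[CH:4]/[CH2:7][N:2]=[C:6]=[S:9])C1`

`Fc1cc(F)cc([C@@H:1]([CH:4]=[CH2:7])[S:9][C:6]#[N:2])c1>>Fc1cc(F)cc(/[CH:1]=[CH:4]/[CH2:7][N:2]=[C:6]=[S:9])c1`

The two reactions drawn here belong to one class: read from left to right, each is a [3,3]-sigmatropic rearrangement of an allylic cyanate or thiocyanate to an isocyanate or isothiocyanate.

The one change between the two structures is the group on C1: a saturated ring of five carbons in the cyclopentyl member, a benzene ring with fluorine atoms at both meta positions in the 3,5-difluorophenyl member. Each reactant is a secondary allylic thiocyanate. C1 is a stereocentre that carries a hydrogen, the varied group, the vinyl unit of C4 and C7, and the sulfur S9; S9 is joined to the cyano carbon C6, and C6 is joined to N2 by a triple bond. In both members the new bond N2-C7 forms and S9-C1 breaks in the same step. C4-C7 drops to a single bond, C1-C4 rises to a double bond, C6-S9 rises to a double bond, and N2-C6 is a double bond in the product. The varied group sits directly on C1, an atom that loses a bond, and each group is attached to C1 through one of its ring carbons. The products are allylic isothiocyanates: N2 stands on the methylene carbon C7, C6 links N2 and S9, and the varied group stands on the trans double bond at C1, which is no longer a stereocentre.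

At 1.0 kcal/mol or less a gap counts as too close to call; a barrier means, for both members, the height above the reactant at its lowest located minimum; one set of geometries, from B3LYP-D3(BJ)/def2-SVP, serves both levels; the barriers are given in electronic energy, in the gas phase. For the cyclopentyl member the barrier at B3LYP-D3(BJ)/def2-SVP is 16.3 kcal/mol, for the 3,5-difluorophenyl member it is 12.4 kcal/mol; between the two lies a gap of 3.9 kcal/mol, the 3,5-difluorophenyl member being the lower. The cyclopentyl member's barrier stands at 16.5 kcal/mol and the 3,5-difluorophenyl member's at 13.3 kcal/mol at B3LYP-D3(BJ)/def2-TZVP; the gap is 3.2 kcal/mol, and the lower barrier is the 3,5-difluorophenyl member's. From B3LYP-D3(BJ)/def2-SVP to B3LYP-D3(BJ)/def2-TZVP the cyclopentyl member's barrier moves by +0.2 kcal/mol and the 3,5-difluorophenyl member's by +0.9 kcal/mol; the gap between the two, counted as the 3,5-difluorophenyl member's barrier less the cyclopentyl member's, changes from -3.9 kcal/mol to -3.2 kcal/mol, by 0.7 kcal/mol. With 206 pairs of 148 reactions of this class counted, the sizes of the moves have these medians: 2.0 kcal/mol for a barrier, 0.4 kcal/mol for a gap; for eight of ten gaps the move is 0.7 kcal/mol or less; of the 141 pairs whose gap is called at B3LYP-D3(BJ)/def2-SVP, the order at B3LYP-D3(BJ)/def2-TZVP is the same in 134, the reverse in none and too close to call in 7; this pair is among those counted. Should a further pair of this class come up, the estimate of the gap at B3LYP-D3(BJ)/def2-TZVP is the gap at B3LYP-D3(BJ)/def2-SVP, to within 0.7 kcal/mol in eight cases of ten; a barrier by itself moves by 2.0 kcal/mol in the median, at least twice as far as a gap (0.4 kcal/mol); these numbers leave aside how near either level comes to the truth. Here the gap moves by 0.7 kcal/mol, which is within the allowance of 0.7 kcal/mol; the 3,5-difluorophenyl member has the lower barrier at B3LYP-D3(BJ)/def2-SVP and at B3LYP-D3(BJ)/def2-TZVP alike: the order holds.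

How often such an estimate holds was counted on some computed cases of the class; for further cases it may hold less often.

On the same geometries the more reliable ωB97M-V/def2-TZVP gives barriers of 24.8 kcal/mol for the cyclopentyl member and 22.8 kcal/mol for the 3,5-difluorophenyl member.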